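`N#Cc1ccc([C:4]2=[CH:3][CH:5]=[CH:9][C@@H:8]2[SiH3:6])cc1>>N#Cc1ccc([C@@:4]2([SiH3:6])[CH:3]=[CH:5][CH:9]=[CH:8]2)cc1`

`CO[C:4]1=[CH:3][CH:5]=[CH:9][C@@H:8]1[SiH3:6]>>CO[C@@:4]1([SiH3:6])[CH:3]=[CH:5][CH:9]=[CH:8]1`

Each of the two reactions drawn here, read from left to right, is a [1,5]-sigmatropic shift of a silyl group around a cyclopentadiene ring.

The one change between the two structures is the group on C4. The 4-cyanophenyl member has a benzene ring there, joined through one ring carbon and with a cyano group on the ring carbon opposite. The methoxy member has a methoxy group, joined through its oxygen. In both members this group stands directly on a reacting atom: C4 is the carbon that receives the silyl group. Each reactant is a cyclopentadiene, a five-membered ring of the carbons C4, C3, C5, C9 and C8, with double bonds at C4-C3 and C5-C9. C8 is the one saturated ring carbon, bonded to C4, and it bears a hydrogen and the silyl group, whose silicon is Si6. In both reactions Si6-C8 breaks and Si6-C4 forms. C4-C3 and C5-C9 drop to single bonds, and C3-C5 and C8-C9 rise to double bonds. Each product is again a cyclopentadiene. Its saturated ring carbon is C4, which now bears both the silyl group and the group that varies, and C8 carries its hydrogen alone.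

The numbers compared are barriers at B3LYP-D3(BJ)/def2-SVP in the gas phase; which barrier is the lower is said only for gaps over 1.0 kcal/mol; a barrier means, for both members, the height above the reactant at its lowest located minimum; one set of geometries, from B3LYP-D3(BJ)/def2-SVP, serves both kinds of energy, and the harmonic frequencies come from there too; 298.15 K and 1 atm, ideal gas, are the conditions of the free energies.

In electronic energy, the 4-cyanophenyl member has a barrier of 17.4 kcal/mol and the methoxy member one of 20.9 kcal/mol, a gap of 3.5 kcal/mol with the 4-cyanophenyl member as the lower.

The 4-cyanophenyl member's barrier stands at 17.5 kcal/mol and the methoxy member's at 21.2 kcal/mol in free energy, a gap of 3.7 kcal/mol with the 4-cyanophenyl member as the lower.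

The change from electronic energy to free energy moves the 4-cyanophenyl member's barrier by +0.1 kcal/mol and the methoxy member's by +0.3 kcal/mol; the methoxy member's barrier less the 4-cyanophenyl member's makes a gap of +3.5 kcal/mol before the change and of +3.7 kcal/mol after, a move of 0.2 kcal/mol.

Among 132 counted pairs that 107 reactions of the class form, the same change of the kind of energy moves a barrier by 0.5 kcal/mol in the median and a pair's gap by 0.3 kcal/mol, sizes without sign; eight of ten gaps move by 0.6 kcal/mol or less; of the 98 pairs whose gap is called in electronic energy, the order is kept in free energy by 93, turned round by none and too close to call for 5; this pair is one of those counted.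

With a further pair of the class in view, take the gap in electronic energy as the estimate of the gap in free energy, usually to within 0.6 kcal/mol; a barrier by itself moves by 0.5 kcal/mol in the median, more than a gap (0.3 kcal/mol) but less than twice as far; what is counted is how the change of the kind of energy carries through a pair, not the error of the harmonic treatment.

For this pair the gap's move is 0.2 kcal/mol: within the 0.6 kcal/mol of eight in ten; the 4-cyanophenyl member has the lower barrier in electronic energy and in free energy alike: the order holds.

How often such an estimate holds was counted on some computed cases of the class; for further cases it may hold less often.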